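`CC(=O)O[C:4]1=[CH:1][C:6](=O)[C@H:3]1C#N`

Which groups sit on or next to the reacting atoms? C4 carries an acetoxy group through its ester oxygen, C3 carries a cyano group and one hydrogen, C6 carries a carbonyl oxygen, and C1 carries one hydrogen. The reaction as drawn is `CC(=O)O[C:4]1=[CH:1][C:6](=O)[C@H:3]1C#N>>CC(=O)O/[C:4]([CH:1]=[C:6]=O)=[CH:3]/C#N`. The step drawn here, read from left to right, is an electrocyclic ring opening of a cyclobutenone to a vinylketene.

How are these four carbons joined in the reactant? In `CC(=O)O[C:4]1=[CH:1][C:6](=O)[C@H:3]1C#N` they form a four-membered ring, running C4, C1, C6, C3 and back to C4. The ring double bond lies between C4 and C1. C6 is the ketone carbon, flanked by C1 and C3. C3 is the one saturated ring carbon and the one stereocentre drawn. The acetoxy group stands on the alkene carbon next to C3, and the cyano group stands on the ring carbon next to the carbonyl.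

Which bonds change? C6-C3 breaks, and it is the only bond that breaks; no bond forms between atoms that were apart. C6-C1 rises to a double bond. C4-C3 rises to a double bond. C1-C4 drops to a single bond. The acetoxy and cyano groups stay on their carbons, and the hydrogens on C1 and C3 stay where they are.

What is new in `CC(=O)O/[C:4]([CH:1]=[C:6]=O)=[CH:3]/C#N`? The ring is gone, and the molecule is an open chain. C6 now bears two double bonds, one to its oxygen and one to C1, as the ketene end of that chain. C3 now stands in a new carbon-carbon double bond to C4 and is a stereocentre no longer.

Barriers from the minimum at the reactant end of the path, in electronic energy, in the gas phase, on geometries optimised at B3LYP-D3(BJ)/def2-SVP. Between B3LYP-D3(BJ)/def2-SVP and B3LYP-D3(BJ)/def2-TZVP this step's barrier moves by -1.8 kcal/mol: from 18.9 kcal/mol to 17.1 kcal/mol. For that change the class's median is -1.4 kcal/mol over 91 steps computed alike; eight of ten lie between -1.9 kcal/mol and -1.1 kcal/mol; this step lies inside that span. A next step of this class computed alike: its barrier at B3LYP-D3(BJ)/def2-SVP plus the class's median, give or take 0.5 kcal/mol, is what to expect at B3LYP-D3(BJ)/def2-TZVP: it held in eight of ten or more of these steps. For this step too the sum came within the allowance: 17.5 kcal/mol, 0.4 kcal/mol from its barrier at B3LYP-D3(BJ)/def2-TZVP.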